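`C/[CH:6]=[CH:8]/[CH:2]=[CH2:4].C=C[CH:9]=[O:1]>>C=C[C@H:9]1[CH2:4][CH:2]=[CH:8][C@H:6](C)[O:1]1` is the methyl member, and `CO/[CH:6]=[CH:8]/[CH:2]=[CH2:4].C=C[CH:9]=[O:1]>>C=C[C@H:9]1[CH2:4][CH:2]=[CH:8][C@H:6](OC)[O:1]1` is the methoxy member. Taken from left to right as drawn, the one reaction is a hetero-Diels-Alder reaction of a diene with a heterodienophile and so is the other.

The methyl member carries a methyl group on C6 and the methoxy member a methoxy group, attached through its oxygen; this is the single change between the two reactions. The left-hand side of each reaction holds two separate molecules. One is a diene with the double bonds C8-C6 and C4-C2, linked through the single bond C2-C8. The other is a heterodienophile with the double bond C9-O1 and a vinyl group on C9. The right-hand side holds one molecule, with a six-membered ring of O1, C9, C4, C2, C8 and C6. Two bonds form in both members: C4-C9 and C6-O1, and these close the ring. C4-C2, C8-C6 and C9-O1 each drop to a single bond, and C2-C8 rises to a double bond. On the left-hand side, the changed group sits on C6, a terminal carbon of the diene. On the right-hand side, it sits on the same atom, now a ring carbon bonded to O1 and C8. On both sides, then, it stands directly on an atom whose bonds change.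

Only the medium changes; the reaction energies stay electronic and at B3LYP-D3(BJ)/def2-SVP; reactants and products keep their gas-phase structures, and the solvent model is applied to these in a single-point calculation; one definition serves both members: right-hand side less left-hand side, taken between the separate, relaxed molecules of the two sides; a difference of 1.0 kcal/mol or less is too close to call; above that, the lower reaction energy is the more negative or less positive one. The reaction energies in the gas phase are -22.4 kcal/mol (the methyl member) and -25.2 kcal/mol (the methoxy member): the methoxy member is lower in reaction energy by 2.8 kcal/mol. The methyl member's reaction energy in a conductor-like polarizable continuum model of acetonitrile amounts to -19.7 kcal/mol, the methoxy member's to -21.8 kcal/mol; the difference comes to 2.1 kcal/mol, and the lower value belongs to the methoxy member. The difference, the methoxy member's reaction energy less the methyl member's, is what a formal exchange would cost or give: the methoxy member's reaction forwards together with the methyl member's backwards. The shifts from the gas phase to the conductor-like model of acetonitrile are +2.7 kcal/mol (the methyl member) and +3.4 kcal/mol (the methoxy member); with its sign, the difference is -2.8 kcal/mol before and -2.1 kcal/mol after the change, 0.7 kcal/mol apart. Within the class (479 counted pairs from 470 reactions), 0.6 kcal/mol is the median size of a difference's change, 2.1 kcal/mol that of a reaction energy's shift; in eight pairs out of ten the change is 1.3 kcal/mol or less; ranking is possible in the gas phase for 337 pairs: in the conductor-like model of acetonitrile the ranking comes out the same in 318, opposite in 1, too close to call in 18; that count includes this pair. For a pair of the class that was not counted, take the difference as it stands in the gas phase and use that value in the conductor-like model of acetonitrile: eight pairs out of ten stay within 1.3 kcal/mol; of the 337 ranked pairs the ranking survives in 318; one reaction energy alone shifts by 2.1 kcal/mol in the median, at least double the 0.6 kcal/mol of a difference; the accuracy of the continuum model is not what these counts test. In this pair the difference changes by 0.7 kcal/mol, within the rule's 1.3 kcal/mol; in the gas phase as in the conductor-like model of acetonitrile, the lower reaction energy belongs to the methoxy member.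

How often such an estimate holds was counted on some computed cases of the class; for further cases it may hold less often.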